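Here is the structure. `c1n2[c:6]([C@@H:4]3[CH2:7][CH2:3][C@@H:8]([N:5]([CH2:10]3)[C:1](C(O)(C)C)=[O:2])[CH3:9])nc(c2c(nc1)N)-c1ccc(C(Nc2cc(ccn2)C(F)(F)F)=O)cc1F` I start at the pyridine ring with its trifluoromethyl group. A ring carbon beside the pyridine nitrogen holds an amide nitrogen. That amide leads through its carbonyl into a benzene ring that carries fluorine. The benzene ring sits on the imidazole part of a fused bicycle, and the pyrazine part of that bicycle holds an amino group. C6 belongs to the same imidazole part, and C6 is bonded to C4. Now I am in the saturated ring: C8-C3-C7-C4-C10-N5. The motion is a piperidine ring moving out of its chair. I check where my data come from. The source of both energies and geometries is OrbMol v2, a neural network potential. Next I list what hangs on the ring. C8 carries the methyl C9. C4 carries the whole aromatic arm through C6. The drawing fixes the configuration at both C8 and C4. N5 is an amide nitrogen, flanked by C8 and C10. It holds the carbonyl carbon C1 with its oxygen O2. Beyond C1 sits a carbon with a hydroxyl and a pair of methyl groups.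

The drawing leaves questions. Which way do C9 and C6 point at the start? Is an axial methyl a sign of the lower chair? What shape does the ring reach? Does N5 stay trigonal along the way? Does the acyl group tilt about its bond to N5?

I take them in turn. C9 on C8 is axial and C6 on C4 is equatorial in the starting chair. A chair with an axial group need not be the lower of the ring's two chairs. From the chair the ring goes over to a boat-like form. The angle sum at N5 goes from about 360° in the chair to 360° at the top of the barrier and to about 360° in the boat-like form. The tilt about N5-C1, counted from flat, measures about 0° at the top of the barrier. I note the standard behind the data. The potential was trained to match ωB97M-V with def2-TZVPD. Now I turn to the energies. Barriers start from the starting form, in gas-phase electronic energy, unless said otherwise. The step takes a climb of 8.5 kcal/mol in electronic energy to the saddle point, with a free energy barrier of 8.9 kcal/mol at 298 K (low modes after Grimme). The barrier belongs to a single starting conformer. Counted from the start, the final form is 2.2 kcal/mol higher in electronic energy. The free energy of the step at 298 K comes to 2.3 kcal/mol. From the end I read a barrier of 6.3 kcal/mol in electronic energy for the way back. The other chair lies beyond this step and was left out.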